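Both reactions start from the same alkene, `[CH2:2]=[C:4](C)F`, whose C4 carries a methyl group and a fluorine and whose C2 is a methylene end. The partner is a nitrile oxide, `[O-:3][N+:5]#[C:6]c1ccc(F)cc1` in one member and `C=C[C:6]#[N+:5][O-:3]` in the other. The one change is the group on C6, either 4-fluorophenyl or vinyl, and C6 is itself a reacting atom. The new bonds are C6-C4 and O3-C2, and the drawn product holds a ring of five atoms: C6, N5, O3, C2 and C4.

The forecaster reasoned that both groups conjugate with the dipole and stabilise it by comparable amounts, with the vinyl group perhaps doing slightly more. The forecaster judged that the 4-fluorophenyl ring takes up more room near C6 than the vinyl group. It expected that room to matter where C6 must approach C4, the carbon bearing both methyl and fluorine. The forecaster concluded that the vinyl member would have the lower barrier, and it reasoned that the electronic and spatial influences would partly cancel in the gap between the two.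

What follows is electronic energy at ωB97M-V/def2-TZVP on geometries from B3LYP-D3(BJ)/def2-SVP in the gas phase wherever nothing else is named, with each barrier counted from the separated molecules. On the order of the two barriers, the blind forecast that the vinyl member would have the lower barrier does not hold: the barrier in electronic energy above the separated molecules at ωB97M-V/def2-TZVP//B3LYP-D3(BJ)/def2-SVP in the gas phase for the 4-fluorophenyl member, 18.8 kcal/mol, is lower than that for the vinyl member, 20.2 kcal/mol. The blind forecast of 1.5 kcal/mol for the gap by which the vinyl member would lie below the other, both barriers taken in electronic energy above the separated molecules at ωB97M-V/def2-TZVP//B3LYP-D3(BJ)/def2-SVP in the gas phase, came out 2.9 kcal/mol too large. Going from the 4-fluorophenyl group to the vinyl group on C6, the barrier in electronic energy above the separated molecules at ωB97M-V/def2-TZVP//B3LYP-D3(BJ)/def2-SVP in the gas phase of the vinyl member lies 1.4 kcal/mol above that of the 4-fluorophenyl member.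

The transition states come next. The changed group stands on C6. The bond to look at now is C6-C4. The 4-fluorophenyl member shows a C6-C4 distance of 2.19 Å at the transition state of the 4-fluorophenyl member, and the vinyl member shows a C6-C4 distance of 2.16 Å at the transition state of the vinyl member. The other new bond is O3-C2, with O3 at the opposite end of the chain of C6, N5 and O3. In the optimised structures, O3-C2 at the transition state of the vinyl member, 2.28 Å, is longer than that bond at the transition state of the 4-fluorophenyl member, 2.24 Å.

How far have these bonds come? Bond orders are Wiberg bond orders in the IAO basis, at B3LYP-D3(BJ)/def2-SVP. The two members are about the same in the share of its change in bond order that C6-C4 has made and the share of its change in bond order that O3-C2 has made, all at the transition state. As for the position of the saddle point along the path, the transition state is early in both members. Each member ends in its ring product, and the reaction energy in electronic energy between the separate, relaxed molecules of the two sides at ωB97M-V/def2-TZVP//B3LYP-D3(BJ)/def2-SVP in the gas phase for the 4-fluorophenyl member, -46.3 kcal/mol, and that for the vinyl member, -46.3 kcal/mol, are about the same. Last comes the level of the geometries themselves: the barrier in electronic energy above the separated molecules at B3LYP-D3(BJ)/def2-SVP in the gas phase for the 4-fluorophenyl member, 13.5 kcal/mol, is lower than that for the vinyl member, 15.5 kcal/mol.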